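I start from what the forecaster could see. It had the two drawn structures, the bonds that change, the method and the medium. It had no energy, no distance and no bond order from the calculation.

So I look at the same drawings. The reactant is `C/[C:8](N)=[C:2](\N)[CH2:1][CH:4]=O`. C8 carries a methyl group and an amino group. C2 carries the other amino group and the methylene carbon C1. C1 holds the formyl carbon C4. The product is `C[C@@:8](N)([CH:4]=O)[C:2](N)=[CH2:1]`. There C4 sits on C8. I commit to the bookkeeping. C8-C4 forms. C1-C4 breaks. C1-C2 rises to a double bond. C2-C8 drops to a single bond. The formyl group moves from one end of a chain of three carbons to the other end. The reacting atoms C1, C2, C8 and C4 form a ring of four atoms at the transition state.

Now the forecaster's line of thought. The forecaster reasoned that the formyl carbon would be bound only weakly to both ends at once, and that the alkene would have to be distorted. That should make the shift costly. The forecaster argued that the two amino groups would make the alkene electron-rich, so that it would attack the formyl carbon readily and the barrier would come down. The forecaster weighed this help against the four-membered arrangement and the fully substituted carbon that would arise at C8. From that balance it guessed its barrier. The forecaster thought the product would lie above the reactant, because a diamino alkene with four substituents would be traded for a terminal alkene with one amino group. The forecaster concluded that the transition state should therefore be late. It expected both bonds to C4 to be stretched, and it expected the forming bond to be slightly shorter than the breaking one.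

Now I go through the calculation, geometry first. I ask where C4 stands with respect to its new partner. The saddle point has a C8-C4 distance of 1.82 Å at the transition state. For this contact, the forecast of 2.05 Å for C8-C4 came out 0.23 Å too long. Next I ask about the old partner. The reactant minimum shows a C1-C4 distance of 1.51 Å at the reactant end of the path. The optimised saddle point has a C1-C4 distance of 1.82 Å at the transition state. The forecast of 2.15 Å for C1-C4 came out 0.33 Å too long.

Distances are one gauge. Bond orders are the other, and I need the convention: the charges are IAO charges and the bond orders are of Wiberg's kind, in the IAO basis, at B3LYP-D3(BJ)/def2-SVP. At the top of the path I find a bond order of 0.60 for C8-C4 at the transition state and a bond order of 0.62 for C1-C4. The chain itself comes next, with a bond order of 1.17 for C1-C2 and a bond order of 1.07 for C2-C8.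

How high is the climb? Before any energy I fix the convention: energies are given in electronic energy at M06-2X/def2-TZVP//B3LYP-D3(BJ)/def2-SVP in the gas phase, unless something else is named, and a barrier is counted from the minimum at the reactant end of the path. I check the other two methods. One of them yields a barrier in electronic energy above the minimum at the reactant end of the path at B3LYP-D3(BJ)/def2-SVP in the gas phase that comes to 48.0 kcal/mol. A second one yields a barrier in electronic energy above the minimum at the reactant end of the path at ωB97M-V/def2-TZVP//B3LYP-D3(BJ)/def2-SVP in the gas phase that comes to 47.1 kcal/mol. Then the reference value: the shift has a barrier in electronic energy above the minimum at the reactant end of the path at M06-2X/def2-TZVP//B3LYP-D3(BJ)/def2-SVP in the gas phase that comes to 47.3 kcal/mol. On the height of this climb, the blind forecast of 34.0 kcal/mol for the barrier in electronic energy above the minimum at the reactant end of the path at M06-2X/def2-TZVP//B3LYP-D3(BJ)/def2-SVP in the gas phase came out 13.3 kcal/mol too low.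

I also want the balance between the two ends. The step has a reaction energy in electronic energy between the minima at the two ends of the path at M06-2X/def2-TZVP//B3LYP-D3(BJ)/def2-SVP in the gas phase that comes to 3.5 kcal/mol.

One question is left. How far along do the bonds stand at the saddle point? In terms of progress, C8-C4 has made 64% of its change in bond order at the transition state. For the other bond to the formyl carbon, C1-C4 has made 38% of its change in bond order. I note the mean as well: on average the two forming and breaking bonds stand at 51% of their change in bond order. As to where the saddle point lies on the path, the blind forecast that the transition state would be late does not hold: the saddle point is central.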